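Student: Here is the step, `C[c:3]1nc[cH:2][n:9][n:7]1.c1ccc([C:1]#[CH:8])nc1>>C[c:3]1nc[cH:2][cH:8][c:1]1-c1ccccn1.[N:9]#[N:7]`. Which bonds change, and how high is its barrier from one level of theory to the next?

Tutor: Begin with the bonds. C3-C1 forms and C2-C8 forms. C3-N7 breaks and N9-C2 breaks. Now find those atoms in the structures. In `C[c:3]1nc[cH:2][n:9][n:7]1`, C3 carries the methyl group and is bonded to N7, C2 carries a hydrogen and is bonded to N9, and N7 and N9 are bonded to each other. In `[CH:8]#[C:1]c1ccccn1`, C1 carries the pyridine ring, C8 carries a hydrogen, and a triple bond joins the two carbons. In `C[c:3]1nc[cH:2][cH:8][c:1]1-c1ccccn1`, C1 is bonded to C3 and C8 is bonded to C2. N7 and N9 leave the ring as `N#N`. The step drawn here, read from left to right, is a Diels-Alder reaction of a triazine or pyridazine with an alkyne in which dinitrogen leaves in the same kinetic step. From the saddle point the path followed at this level leads down to the aromatic ring and dinitrogen and passes the bicyclic adduct's geometry without stopping at a minimum.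

The saddle point of this step and the minima on both sides were optimised at B3LYP-D3(BJ)/def2-SVP, the geometry's own level. Every other level here is a single point on those geometries. That leaves three open questions. How far does the barrier differ from one level to another? How high is the barrier at each level? And what reaction energy does each level give? What follows is electronic energy at B3LYP-D3(BJ)/def2-SVP in the gas phase wherever nothing else is named, with each barrier counted from the separated molecules.

Take the shifts ahead of the barriers themselves, one level at a time. The first level changes the functional and keeps the basis set of the geometry's own level. Set against B3LYP-D3(BJ)/def2-SVP, PBE0-D3(BJ)/def2-SVP//B3LYP-D3(BJ)/def2-SVP lowers the barrier, counted from the separated molecules, by 3.0 kcal/mol, both in electronic energy in the gas phase. The second level keeps that functional and changes the basis set. In the calculation, set against B3LYP-D3(BJ)/def2-SVP, PBE0-D3(BJ)/def2-TZVP//B3LYP-D3(BJ)/def2-SVP moves the barrier, counted from the separated molecules, by 0.5 kcal/mol, which counts as about the same, both in electronic energy in the gas phase. The third level returns to the original basis set and brings in another functional. Here, set against B3LYP-D3(BJ)/def2-SVP, ωB97X-D/def2-SVP//B3LYP-D3(BJ)/def2-SVP raises the barrier, counted from the separated molecules, by 3.7 kcal/mol, both in electronic energy in the gas phase.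

Now the barriers themselves, in the same order of levels. The shifts above start from an 18.2 kcal/mol barrier at B3LYP-D3(BJ)/def2-SVP in the gas phase, in electronic energy, above the separated molecules. Then comes a 15.2 kcal/mol barrier at PBE0-D3(BJ)/def2-SVP//B3LYP-D3(BJ)/def2-SVP in the gas phase, in electronic energy, above the separated molecules. Next in the series stands a 17.7 kcal/mol barrier at PBE0-D3(BJ)/def2-TZVP//B3LYP-D3(BJ)/def2-SVP in the gas phase, in electronic energy, above the separated molecules. The series ends with a 21.9 kcal/mol barrier at ωB97X-D/def2-SVP//B3LYP-D3(BJ)/def2-SVP in the gas phase, in electronic energy, above the separated molecules.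

The reaction energy is the remaining question, and the order stays as it was. The calculation opens with a reaction energy of -97.9 kcal/mol at B3LYP-D3(BJ)/def2-SVP in the gas phase, in electronic energy, between the separate, relaxed molecules of the two sides. Then comes a reaction energy of -99.7 kcal/mol at PBE0-D3(BJ)/def2-SVP//B3LYP-D3(BJ)/def2-SVP in the gas phase, in electronic energy, between the separate, relaxed molecules of the two sides. Next stands a reaction energy of -97.7 kcal/mol at PBE0-D3(BJ)/def2-TZVP//B3LYP-D3(BJ)/def2-SVP in the gas phase, in electronic energy, between the separate, relaxed molecules of the two sides. The series ends with a reaction energy of -100.2 kcal/mol at ωB97X-D/def2-SVP//B3LYP-D3(BJ)/def2-SVP in the gas phase, in electronic energy, between the separate, relaxed molecules of the two sides.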